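`COC(=O)O[C:2]1=[C:4](OC)[CH2:7][N:1]=[N:8][CH2:9]1>>COC(=O)O[C:2]([C:4](OC)=[CH2:7])=[CH2:9].[N:1]#[N:8]`

`CCC(=O)[C:2]1=[C:4](OC)[CH2:7][N:1]=[N:8][CH2:9]1>>CCC(=O)[C:2]([C:4](OC)=[CH2:7])=[CH2:9].[N:1]#[N:8]`

One class holds both reactions shown: taken from left to right as drawn, either one is a retro-Diels-Alder loss of dinitrogen from a 3,6-dihydropyridazine to a diene.

The left-hand side of both the methoxycarbonyloxy member and the propanoyl member is a single six-membered ring with two adjacent nitrogen atoms, and the right-hand side of each is two molecules: an open-chain diene and dinitrogen. The ring runs C2, C4, C7, N1, N8, C9 and back to C2, with double bonds at C4-C2 and N8-N1. Two bonds are gone on the right-hand side, C7-N1 and C9-N8, and the ring is gone with them. On the right-hand side, C7-C4 rises to a double bond, C2-C9 rises to a double bond, N8-N1 rises to a triple bond, and C4-C2 drops to a single bond. C7 and C9 are the methylene ends of the diene. The one group that is changed stands on C2: the methoxycarbonyloxy group is joined to it through an oxygen atom, the propanoyl group through its carbonyl carbon. On the left-hand side, C2 is a ring carbon between C4 and C9. On the right-hand side, C2 is an inner carbon of the diene, again between C4 and C9. The group therefore sits on an atom whose bonds change, and C9, the neighbour of C2, is the carbon that loses N8.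

The four numbers rest on the structures optimised in the gas phase; neither the kind of energy nor the level changes: each number is an electronic reaction energy at B3LYP-D3(BJ)/def2-SVP; for both members the reaction energy is taken between the separate, relaxed molecules of the two sides, right-hand side less left-hand side; lower means more negative or less positive, and a lower member is named only where the two differ by more than 1.0 kcal/mol.

In the gas phase the methoxycarbonyloxy member shows a reaction energy of -35.0 kcal/mol, the propanoyl member one of -28.6 kcal/mol; the difference comes to 6.4 kcal/mol, and the lower value belongs to the methoxycarbonyloxy member.

The reaction energies in a conductor-like polarizable continuum model of toluene are -32.8 kcal/mol (the methoxycarbonyloxy member) and -26.0 kcal/mol (the propanoyl member), so that the methoxycarbonyloxy member lies 6.8 kcal/mol lower.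

The difference, the propanoyl member's reaction energy less the methoxycarbonyloxy member's, is itself a reaction energy: that of a formal exchange, the propanoyl member's reaction run forwards and the methoxycarbonyloxy member's run backwards.

On going from the gas phase to the conductor-like model of toluene the reaction energy of the methoxycarbonyloxy member shifts by +2.2 kcal/mol, the one of the propanoyl member by +2.6 kcal/mol; the difference reads +6.4 kcal/mol in the gas phase and +6.8 kcal/mol in the conductor-like model of toluene and so changes by 0.4 kcal/mol.

The count for this class covers 315 pairs built from 253 reactions: a pair's difference changes by a median of 0.2 kcal/mol, against 1.7 kcal/mol for a reaction energy alone, both as sizes; in eight pairs out of ten the change is 0.4 kcal/mol or less; of 240 pairs with a lower member in the gas phase, that member is still the lower in the conductor-like model of toluene in 233, the other one in none, and the call is too close in 7; this pair is part of that count.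

On a further pair from this class, estimate the difference in the conductor-like model of toluene by the one in the gas phase; eight times out of ten the two lie within 0.4 kcal/mol; of the 240 ranked pairs the ranking survives in 233; for a single reaction energy the median shift is 1.7 kcal/mol, two times the difference's 0.2 kcal/mol or more; agreement between the two settings is counted; the accuracy of the continuum model is a separate matter.

Carried over unchanged, this pair's difference would be off by 0.4 kcal/mol, within the 0.4 kcal/mol allowed; the ranking is the same both times: the methoxycarbonyloxy member lies lower in the gas phase and in the conductor-like model of toluene.

How often such an estimate holds was counted on some computed cases of the class; for further cases it may hold less often.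

B3LYP-D3(BJ)/def2-SVP puts the gas-phase reaction energies too high: on the same geometries ωB97M-V/def2-TZVP gives -39.6 kcal/mol for the methoxycarbonyloxy member and -36.3 kcal/mol for the propanoyl member.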